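Let us start with what is on the board: `C[Si](C)(C)[CH:7]=[N+:6]=[N-:4].C[C:3]#[C:9]c1ncco1>>C[Si](C)(C)[C@@H:7]1[N:6]=[N:4][C:9](c2ncco2)=[C:3]1C`. C7 carries the trimethylsilyl group and one hydrogen, and it is bonded to N6, with N4 at the far end of the diazo unit. On the alkyne, C3 carries a methyl group and C9 carries the oxazole ring. C7-C3 and N4-C9 are the two new bonds. The product ring holds five atoms: C7, N6, N4, C9 and C3. C7-N6 drops to a single bond, and we draw C3-C9 as a double bond in the product.

As drawn, from left to right, this step is a 1,3-dipolar cycloaddition of a diazo compound to an alkyne.

What height should we put on the barrier? The forecaster reasoned that the silyl group would raise the filled orbital of the dipole. The oxazole ring should lower the empty orbital of the alkyne, and the forecaster concluded that the gap between them would be narrow. The methyl group on C3 and the trimethylsilyl group should cost something at the forming bond, and that cost would take back part of the electronic gain. And the overall energy? The forecaster reasoned that two pi bonds would be traded for two sigma bonds. A triple bond should be a good store of energy, and the forecaster expected a downhill step.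

Before we write any energy on the board, we fix one convention: the setting, unless another is named: electronic energy, ωB97M-V/def2-TZVP//B3LYP-D3(BJ)/def2-SVP, the gas phase, with a barrier measured from the complex of the two partners. The calculation arrives at a barrier that comes to 24.3 kcal/mol in electronic energy above the complex of the two partners at ωB97M-V/def2-TZVP//B3LYP-D3(BJ)/def2-SVP in the gas phase. On the height of this climb, the blind forecast of 21.0 kcal/mol for the barrier in electronic energy above the complex of the two partners at ωB97M-V/def2-TZVP//B3LYP-D3(BJ)/def2-SVP in the gas phase turned out 3.3 kcal/mol too low.

Now we walk through the kinds of energy for this one saddle point. With the zero-point term included, we write down a barrier that comes to 24.3 kcal/mol in electronic energy with zero-point energy above the complex of the two partners at ωB97M-V/def2-TZVP//B3LYP-D3(BJ)/def2-SVP in the gas phase. On the geometry's own level, the barrier, counted from the complex of the two partners, moves by 0.0 kcal/mol when electronic energy with zero-point energy takes the place of electronic energy at B3LYP-D3(BJ)/def2-SVP in the gas phase: the two values count as about the same.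

The enthalpy of activation is the heat content of the saddle point minus that of the starting complex, with vibrational and thermal terms included and with no entropy term. For this step we have a barrier that comes to 23.4 kcal/mol in enthalpy above the complex of the two partners at ωB97M-V/def2-TZVP//B3LYP-D3(BJ)/def2-SVP in the gas phase.

Free energy is the next column on the board, and there we find a barrier that comes to 26.2 kcal/mol in free energy (harmonic, 1 atm) above the complex of the two partners at ωB97M-V/def2-TZVP//B3LYP-D3(BJ)/def2-SVP in the gas phase. Treating the low modes differently, we get a barrier that comes to 25.4 kcal/mol in free energy (low modes after Grimme, 1 atm) above the complex of the two partners at ωB97M-V/def2-TZVP//B3LYP-D3(BJ)/def2-SVP in the gas phase. Then we switch the standard state. The harmonic treatment now gives a barrier that comes to 26.2 kcal/mol in free energy (harmonic, 1 M) above the complex of the two partners at ωB97M-V/def2-TZVP//B3LYP-D3(BJ)/def2-SVP in the gas phase, and the Grimme treatment gives a barrier that comes to 25.4 kcal/mol in free energy (low modes after Grimme, 1 M) above the complex of the two partners at ωB97M-V/def2-TZVP//B3LYP-D3(BJ)/def2-SVP in the gas phase.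

Now we keep the geometries and vary the level. The barrier in electronic energy above the complex of the two partners in the gas phase, always with the saddle point and the minima on both sides as optimised at B3LYP-D3(BJ)/def2-SVP, comes to 23.0 kcal/mol at B3LYP-D3(BJ)/def2-SVP, 24.1 kcal/mol at M06-2X/6-311+G(d,p), 23.8 kcal/mol at M06-2X/6-31G(d), 25.5 kcal/mol at M06-2X/def2-TZVP and 24.3 kcal/mol at ωB97M-V/def2-TZVP. Taking the geometry's own level as our reference, in electronic energy in the gas phase, the change from B3LYP-D3(BJ)/def2-SVP to M06-2X/6-31G(d)//B3LYP-D3(BJ)/def2-SVP moves the barrier, counted from the complex of the two partners, by 0.8 kcal/mol: the two values count as about the same. Moving along the board, in electronic energy in the gas phase, the change from B3LYP-D3(BJ)/def2-SVP to M06-2X/6-311+G(d,p)//B3LYP-D3(BJ)/def2-SVP raises the barrier, counted from the complex of the two partners, by 1.1 kcal/mol. The third entry reads like this: in electronic energy in the gas phase, the change from B3LYP-D3(BJ)/def2-SVP to M06-2X/def2-TZVP//B3LYP-D3(BJ)/def2-SVP raises the barrier, counted from the complex of the two partners, by 2.5 kcal/mol.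

Where does the step lead? We find a -48.7 kcal/mol reaction energy in electronic energy between the minima at the two ends of the path at B3LYP-D3(BJ)/def2-SVP in the gas phase. The path ends with a -53.3 kcal/mol reaction energy in electronic energy between the minima at the two ends of the path at ωB97M-V/def2-TZVP//B3LYP-D3(BJ)/def2-SVP in the gas phase. The blind forecast of -44.0 kcal/mol for the reaction energy in electronic energy between the minima at the two ends of the path at ωB97M-V/def2-TZVP//B3LYP-D3(BJ)/def2-SVP in the gas phase turned out 9.3 kcal/mol too high.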